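How high is the climb to the transition state of the step on our board, `CO[Si:6]OC.CC(C)[SiH3:1]>>CO[SiH:6](OC)[SiH2:1]C(C)C`? The step drawn here, read from left to right, is an insertion of a silylene into the Si-H bond of a hydrosilane. Partner A is `CO[Si:6]OC`, which bears Si6, and partner B is `CC(C)[SiH3:1]`, which bears Si1 and H1.

Let us read the drawing slowly before we touch any energy. On the left, Si6 carries two methoxy groups and no hydrogen. Si1 carries the isopropyl group, H1 and two further hydrogens. On the right, Si6 has four substituents: both methoxy groups, the silyl group built on Si1, and the former H1. Si6-Si1 forms, Si6-H1 forms and Si1-H1 breaks. All the new bonding lands on Si6, while the isopropyl group and the two methoxy groups stay where they are drawn. So we have three bonds to follow, and they meet in one hydrogen and two silicon atoms. Where does H1 stand between the two silicon atoms at the saddle point?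

The optimised structure has Si6-Si1 at 2.38 Å and Si6-H1 at 1.80 Å and Si1-H1 at 1.74 Å at the transition state. To judge those distances, we write beside them an Si1-H1 distance of 1.49 Å at the reactant end of the path, then an Si6-Si1 distance of 2.34 Å at the product end of the path and an Si6-H1 distance of 1.50 Å.

Now to the bonding itself: bond orders are Wiberg bond orders in the IAO basis and charges are IAO charges, at B3LYP-D3(BJ)/def2-SVP. How far has each bond come? Si6-Si1 stands at 77% of its change in bond order at the transition state, Si6-H1 stands at 58% of its change in bond order, and Si1-H1 stands at 62% of its change in bond order. Which bond is out in front? Si6-Si1 is further along than Si6-H1 at the transition state, and Si6-Si1 is further along than Si1-H1 at the transition state. Where between the two ends does this structure lie? The transition state is late, and the three forming and breaking bonds have made 66% of their change in bond order on average at the transition state. Does the path pause anywhere on the way? The path runs in one stage, with a synchronicity of 0.91 at the transition state.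

Which partner gives electrons? Partner A has given up 0.07 e of charge at the transition state, and partner B has taken up 0.07 e of charge at the transition state.

Now we can return to our opening question. What follows is electronic energy at ωB97M-V/def2-TZVP on geometries from B3LYP-D3(BJ)/def2-SVP in the gas phase, with each barrier counted from the separated molecules, wherever nothing else is named. The step has a barrier that comes to 24.0 kcal/mol in electronic energy above the separated molecules at ωB97M-V/def2-TZVP//B3LYP-D3(BJ)/def2-SVP in the gas phase.

What does it cost to bend each partner into shape, and what comes back when they meet? The 4.6 kcal/mol of electronic energy to distort partner A, the 29.2 kcal/mol of electronic energy to distort partner B and the electronic interaction energy of -9.1 kcal/mol between them add up to the barrier of 24.7 kcal/mol in electronic energy above the separated molecules at B3LYP-D3(BJ)/def2-SVP in the gas phase.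

And where does the step end? The two sides of our drawing stand apart by a -25.9 kcal/mol reaction energy in electronic energy between the separate, relaxed molecules of the two sides at ωB97M-V/def2-TZVP//B3LYP-D3(BJ)/def2-SVP in the gas phase.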